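Start with the reacting atoms and what hangs on them. In `O=[C:5]=[CH:4]Cl` the end carbon C4 carries a chlorine and a hydrogen, and the central carbon C5 carries nothing beyond its double bonds to C4 and to its oxygen. That molecule is chloroketene. In `CC(C(C)C)=[C:7]=[O:2]` the central carbon C7 is double-bonded to O2 on one side and to the end carbon on the other; that end carbon has no label and bears a methyl group and an isopropyl group. So both partners are ketenes, one with a single group beside hydrogen on its end carbon, the other with two groups there. The chlorine sits directly on a reacting atom, C4, while the methyl and isopropyl groups sit on the carbon next to the reacting atom C7.

As a labelled scheme, the change is `O=[C:5]=[CH:4]Cl.CC(C(C)C)=[C:7]=[O:2]>>C/C(C(C)C)=[C:7]1\[C@H:4](Cl)[C:5](=O)[O:2]1`. Two bonds form: C4-C7 joins the chlorine-bearing carbon of one ketene to the central carbon of the other, and C5-O2 joins the central carbon of the first ketene to the oxygen of the second. In the same step, C4-C5 drops to a single bond and C7-O2 drops to a single bond.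

The product is `C/C(C(C)C)=[C:7]1\[C@H:4](Cl)[C:5](=O)[O:2]1`. It has a four-membered ring. That ring runs from C7 through C4, C5 and O2 and closes back on C7. O2 is now the ring oxygen, with C5 on one side and C7 on the other. C5 is a ring carbonyl carbon and keeps its own oxygen as a double bond. The chlorine ends up on the ring carbon C4, which still holds its hydrogen and is drawn with a defined configuration. C7 keeps its double bond to the unlabelled carbon, and that bond now stands outside the ring. The methyl and isopropyl groups end up on this outer alkene carbon, off the ring.

For this reaction's class there is a card, counted over 30 reactions that we computed ourselves; as drawn, each is a [2+2] cycloaddition of two ketenes to a 4-alkylidene beta-lactone (the diketene type), and each has a path that joins its two ends; all of them pair ketene or a monosubstituted ketene with a disubstituted ketene, come from parent structures in which the group on the end carbon of one ketene and the second group, beside methyl, on the end carbon of the other are varied, and have 11 to 14 non-hydrogen atoms in all. Energies are electronic energies at ωB97M-V/def2-TZVP//B3LYP-D3(BJ)/def2-SVP in the gas phase; a barrier counts from the separated molecules. The card's median barrier is 16.6 kcal/mol, and eight of ten of its barriers lie between 10.9 kcal/mol and 21.1 kcal/mol. The card's test on itself: each member is left out in turn and given the median of the others; the mean absolute error is 3.7 kcal/mol, and 33% of the estimates lie within two kcal/mol. For this reaction the estimate, the median of the other members, is 16.6 kcal/mol. Its calculated barrier is 19.9 kcal/mol. This barrier lies inside the span in which eight of ten of the card's barriers lie. The estimate missed by 3.3 kcal/mol, too low; that is about as large as the card's mean error of 3.7 kcal/mol. At the saddle point, for C4-C7 eight of ten of the card's reactions have 1.65 Å to 2.11 Å, the card estimates 1.90 Å, and the calculation gives 2.03 Å; for C5-O2 eight of ten of the card's reactions have 2.09 Å to 2.48 Å, the card estimates 2.41 Å, and the calculation gives 2.08 Å. As judged by how far its bonds have changed, the saddle point is early.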